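`[N-:2]=[N+:8]=[O:4].C1CC([CH:5]=[CH2:9])C1>>C1CC([C@@H:5]2[O:4][N:8]=[N:2][CH2:9]2)C1`

`[N-:2]=[N+:8]=[O:4].C1CC1[CH:5]=[CH2:9]>>C1CC1[C@@H:5]1[O:4][N:8]=[N:2][CH2:9]1`

The pair shown is made of two reactions of a single class: from left to right as drawn, a 1,3-dipolar cycloaddition of nitrous oxide to an alkene each time.

The same five atoms change their bonds in the cyclobutyl member and the cyclopropyl member. On the left-hand side of each stand two separate molecules: nitrous oxide, the chain N2, N8, O4, and an alkene with its double bond between C5 and C9. On the right-hand side stands one molecule, with a new five-membered ring running O4, N8, N2, C9, C5. Two new bonds close that ring: O4-C5 forms and N2-C9 forms. O4-N8 drops to a single bond, and C5-C9 drops to a single bond. The one group that is changed sits on C5: a cyclobutyl group in the cyclobutyl member, a cyclopropyl group in the cyclopropyl member. It is attached directly to an atom whose bonds change: on the left-hand side to the alkene carbon C5, on the right-hand side to the ring carbon C5, which is now bonded to O4.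

Reaction energies are ranked with their signs, the more negative being the lower, and not ranked at 1.0 kcal/mol or less apart; the reaction energies compared are electronic ones, from the single level B3LYP-D3(BJ)/def2-SVP; the four numbers rest on the structures optimised in the gas phase; one definition serves both members: right-hand side less left-hand side, taken between the separate, relaxed molecules of the two sides.

Taken in the gas phase, the reaction energy is -10.3 kcal/mol in the cyclobutyl member's case and -8.5 kcal/mol in the cyclopropyl member's; the cyclobutyl member's reaction energy is the lower of the two, by 1.8 kcal/mol.

For the reaction energy in a conductor-like polarizable continuum model of acetonitrile the calculation returns -12.9 kcal/mol for the cyclobutyl member and -10.5 kcal/mol for the cyclopropyl member: the cyclobutyl member is lower in reaction energy by 2.4 kcal/mol.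

Subtracting the cyclobutyl member's reaction energy from the cyclopropyl member's gives the energy of a formal exchange: the cyclopropyl member's reaction forwards, the cyclobutyl member's backwards.

The shifts from the gas phase to the conductor-like model of acetonitrile are -2.6 kcal/mol (the cyclobutyl member) and -2.0 kcal/mol (the cyclopropyl member); the difference reads +1.8 kcal/mol in the gas phase and +2.4 kcal/mol in the conductor-like model of acetonitrile and so changes by 0.6 kcal/mol.

In this class, where 104 pairs of 119 reactions are counted, a reaction energy shifts by 1.8 kcal/mol in the median, a difference by 0.6 kcal/mol (sizes only); eight in ten differences change by 1.3 kcal/mol at most; a lower member is named in the gas phase in 76 pairs; in the conductor-like model of acetonitrile that member stays lower in 65, gives way in 1, and the call is too close in 10; this pair is part of that count.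

If the pair is a new one of this class, the difference in the conductor-like model of acetonitrile can be put equal to the one in the gas phase, a rule that is off by 1.3 kcal/mol or less eight times out of ten; in 65 of the 76 ranked pairs the lower member stays the same; the 0.6 kcal/mol of a difference compares with 1.8 kcal/mol for a reaction energy on its own: at least double; the accuracy of the continuum model is not what these counts test.

In this pair the difference changes by 0.6 kcal/mol, within the rule's 1.3 kcal/mol; the ranking is the same both times: the cyclobutyl member lies lower in the gas phase and in the conductor-like model of acetonitrile.

How often such an estimate holds was counted on some computed cases of the class; for further cases it may hold less often.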